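`CO[C:7](=[O:3])[N-:5][N+:2]#[C:6]c1ccc(C(F)(F)F)cc1>>CO[c:7]1[o:3][c:6](-c2ccc(C(F)(F)F)cc2)[n:2][n:5]1`

`CO[C:7](=[O:3])[N-:5][N+:2]#[C:6]c1ccccc1>>CO[c:7]1[o:3][c:6](-c2ccccc2)[n:2][n:5]1`

The pair shown is made of two reactions of a single class: from left to right as drawn, a ring closure of an N-acyl nitrile imine to a 1,3,4-oxadiazole each time.

Both reactions share one core. In the 4-(trifluoromethyl)phenyl member and in the phenyl member alike, the left-hand side is an open chain: a methoxy group on C7, C7 double-bonded to O3 and single-bonded to N5, N5 carrying the negative charge, N5 joined to N2, N2 carrying the positive charge, and N2 triple-bonded to C6, with a benzene ring on C6. The right-hand side of each is one neutral molecule with a five-membered ring, made up of C7, O3, C6, N2 and N5. The methoxy group is on C7 there, and the benzene ring is on C6.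

C6-O3 is the new bond, and it closes the ring. No bond between two atoms is gone. Written with alternating single and double bonds, the ring shows changes of bond type as well. C7-O3 drops to a single bond. N5-C7 rises to a double bond. C6-N2 goes from triple to double. Both formal charges are gone.

The one group that changes is on the benzene ring. The 4-(trifluoromethyl)phenyl member has a trifluoromethyl group on the ring carbon opposite the bond to C6, where the phenyl member has a hydrogen. That position is further off, on both sides of the reaction: the group stands on none of the atoms whose bonds change, and next to none of them.

Reactants and products keep the structures optimised at B3LYP-D3(BJ)/def2-SVP, where their harmonic frequencies are computed as well; one definition serves both members: right-hand side less left-hand side, taken between the reactant and the product, each at its lowest located minimum; a difference of 1.0 kcal/mol or less is too close to call; above that, the lower reaction energy is the more negative or less positive one; the four reaction energies are computed at B3LYP-D3(BJ)/def2-SVP for the gas phase; the conditions behind a free energy are an ideal gas at 1 atm for each molecule, and 298.15 K.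

For the reaction energy in electronic energy the calculation returns -24.8 kcal/mol for the 4-(trifluoromethyl)phenyl member and -22.0 kcal/mol for the phenyl member: a difference of 2.8 kcal/mol, and the 4-(trifluoromethyl)phenyl member lies lower.

Taken in free energy, the reaction energy is -21.0 kcal/mol in the 4-(trifluoromethyl)phenyl member's case and -18.4 kcal/mol in the phenyl member's: the 4-(trifluoromethyl)phenyl member is lower in reaction energy by 2.6 kcal/mol.

On paper, the phenyl member's reaction forwards and the 4-(trifluoromethyl)phenyl member's backwards add up to an exchange, whose energy is the phenyl member's reaction energy less the 4-(trifluoromethyl)phenyl member's.

From electronic energy to free energy, +3.8 kcal/mol is the shift of the 4-(trifluoromethyl)phenyl member's reaction energy and +3.6 kcal/mol that of the phenyl member's; the difference was +2.8 kcal/mol and becomes +2.6 kcal/mol: a change of 0.2 kcal/mol.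

In this class, where 56 pairs of 53 reactions are counted, a pair's difference changes by a median of 0.3 kcal/mol, against 3.7 kcal/mol for a reaction energy alone, both as sizes; in eight pairs out of ten the change is 0.7 kcal/mol or less; ranking is possible in electronic energy for 30 pairs: in free energy the ranking comes out the same in 29, opposite in none, too close to call in 1; this pair is part of that count.

For a pair of the class that was not counted, the difference in electronic energy is kept as the estimate in free energy, with 0.7 kcal/mol either way covering eight cases out of ten; the ranking is kept in 29 of 30 ranked pairs; for a single reaction energy the median shift is 3.7 kcal/mol, two times the difference's 0.3 kcal/mol or more; whether the harmonic treatment is right in itself, these counts do not say.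

The rule, applied to this pair, misses by 0.2 kcal/mol, within the 0.7 kcal/mol allowed; the 4-(trifluoromethyl)phenyl member stays the lower member, in electronic energy and in free energy.

How often such an estimate holds was counted on some computed cases of the class; for further cases it may hold less often.

On the same geometries the more reliable ωB97M-V/def2-TZVP gives electronic reaction energies of -34.9 kcal/mol for the 4-(trifluoromethyl)phenyl member and -30.6 kcal/mol for the phenyl member.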